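Notes to self on this ring closure, starting from the drawing: `CC(C)[N+:5](=[CH2:1])[C-:2](C#N)[C:3](CC#N)=[O:4]>>CC(C)[N:5]1[CH2:1][O:4][C:3](CC#N)=[C:2]1C#N`. N5 carries an isopropyl group and a formal plus charge, and it is double-bonded to the methylene end C1. C2 carries a cyano group and the formal minus charge, and it is bonded to both N5 and C3. C3 is the carbonyl carbon, with O4 on it and a cyanomethyl group as its other substituent.

As drawn, from left to right, this step is a ring closure of an acyl azomethine ylide to a 4-oxazoline.

The product is drawn with a five-membered ring. C1-O4 is the new bond. In the drawing, N5-C1 drops to a single bond, C3-O4 drops to a single bond, and C2-C3 rises to a double bond. For everything below, bond orders are Wiberg bond orders in the IAO basis and charges are IAO charges, at B3LYP-D3(BJ)/def2-SVP.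

Open questions: how far has C1-O4 closed at the transition state, how far have the bonds around it moved, and where does that point lie between the two ends?

The optimised structure has C1-O4 at 1.96 Å at the transition state, and the closed ring has C1-O4 at 1.46 Å at the product end of the path. The same structure carries a bond order of 0.41 for C1-O4 at the transition state. C1-O4 has made 40% of its change in bond order. And the bonds around it? The calculation shows a bond order of 1.42 for N5-C1, a bond order of 1.42 for C3-O4 and a bond order of 1.40 for C2-C3.

What about the charge on the two atoms of the new bond? The methylene end has a charge of -0.17 e on C1 at the reactant end of the path and a charge of 0.00 e on C1 at the transition state. The oxygen end has a charge of -0.46 e on O4 at the reactant end of the path and a charge of -0.43 e on O4 at the transition state.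

On the shape of the path, this is an early transition state, and the path runs in one stage.

Now the energy question: how high is the step, and where does it end? For these numbers, energies are given in electronic energy with zero-point energy at ωB97M-V/def2-TZVP//B3LYP-D3(BJ)/def2-SVP in the gas phase and a barrier is counted from the reactant at its lowest located minimum, unless something else is named. The step has a barrier that comes to 6.8 kcal/mol above the reactant at its lowest located minimum, in electronic energy with zero-point energy at ωB97M-V/def2-TZVP//B3LYP-D3(BJ)/def2-SVP in the gas phase. It ends with a reaction energy of -6.4 kcal/mol between the reactant and the product, each at its lowest located minimum, in electronic energy with zero-point energy at ωB97M-V/def2-TZVP//B3LYP-D3(BJ)/def2-SVP in the gas phase.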